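When the diene `C=CC(=C)Br` meets the alkene `C=C(Cl)C(=O)OC`, how much separates the four ways in which the two can join?

In the diene, labelled `Br[C:1]([CH:2]=[CH2:6])=[CH2:9]`, C1 carries the bromine and the methylene end C9, and C2 carries the methylene end C6. In the alkene, labelled `COC(=O)[C:5](Cl)=[CH2:8]`, C5 carries the chlorine and the ester group, and C8 is the methylene end. Two bonds form, each joining an end of the diene to a carbon of the alkene, and there are two ways to pair them. Each pairing has an endo and an exo path. In the meta pairing C6-C8 and C9-C5 form, as in `Br[C:1]([CH:2]=[CH2:6])=[CH2:9].COC(=O)[C:5](Cl)=[CH2:8]>>COC(=O)[C@@:5]1(Cl)[CH2:9][C:1](Br)=[CH:2][CH2:6][CH2:8]1`; the endo path ends at `COC(=O)[C@:5]1(Cl)[CH2:8][CH2:6][CH:2]=[C:1](Br)[CH2:9]1` and the exo path at `COC(=O)[C@@:5]1(Cl)[CH2:8][CH2:6][CH:2]=[C:1](Br)[CH2:9]1`. These products are mirror images, but the hand drawn is arbitrary, as each path gives both enantiomers. In the para pairing C6-C5 and C9-C8 form, and the endo and exo paths both end at `COC(=O)[C@:5]1(Cl)[CH2:6][CH:2]=[C:1](Br)[CH2:9][CH2:8]1`. Either way, C2-C1 rises to a double bond, while C6-C2, C1-C9 and C8-C5 each drops to a single bond. C5 becomes a ring carbon that keeps the chlorine and the ester group, and C1 becomes a ring carbon that keeps the bromine. In the meta product one ring atom, C9, stands between C1 and C5; in the para product C1 and C5 lie opposite each other across the six-membered ring. In all four transition states the reacting atoms form a ring of six atoms, and the ester carbonyl group is s-cis to the reacting C8-C5 double bond.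

By bond order is meant the Wiberg bond order in the IAO basis, by charge the IAO charge, at B3LYP-D3(BJ)/def2-SVP. What distances do the two new bonds show on each path, how high is each barrier from the common zero, and does the pairing or the endo and exo name separate the paths?

Take the meta pairing by its endo path, where the optimised structure has C6-C8 at 2.07 Å and C9-C5 at 2.48 Å at the transition state of the endo meta path. Unless something else is named, an energy here is an electronic energy at ωB97M-V/def2-TZVP on geometries from B3LYP-D3(BJ)/def2-SVP in the gas phase, and a barrier is counted from the separated molecules. This path has a 17.2 kcal/mol barrier in electronic energy above the separated molecules at ωB97M-V/def2-TZVP//B3LYP-D3(BJ)/def2-SVP in the gas phase on the endo meta path. The para pairing, again by its endo path, shows C6-C5 at 2.61 Å and C9-C8 at 2.02 Å at the transition state of the endo para path. It has a 16.8 kcal/mol barrier in electronic energy above the separated molecules at ωB97M-V/def2-TZVP//B3LYP-D3(BJ)/def2-SVP in the gas phase on the endo para path. Among the exo paths, the para pairing shows C6-C5 at 2.59 Å and C9-C8 at 2.03 Å at the transition state of the exo para path. The calculation assigns this path a 17.4 kcal/mol barrier in electronic energy above the separated molecules at ωB97M-V/def2-TZVP//B3LYP-D3(BJ)/def2-SVP in the gas phase on the exo para path. The meta pairing by its exo path shows C6-C8 at 2.08 Å and C9-C5 at 2.49 Å at the transition state of the exo meta path. Here the path has an 18.2 kcal/mol barrier in electronic energy above the separated molecules at ωB97M-V/def2-TZVP//B3LYP-D3(BJ)/def2-SVP in the gas phase on the exo meta path.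

Now the two endo paths stand side by side. The barrier in electronic energy above the separated molecules at ωB97M-V/def2-TZVP//B3LYP-D3(BJ)/def2-SVP in the gas phase of the endo para path and that of the endo meta path lie 0.4 kcal/mol apart, which counts as about the same. The endo para path and the endo meta path lie too close to name a winner. What of the para pairing by its two names? The barrier in electronic energy above the separated molecules at ωB97M-V/def2-TZVP//B3LYP-D3(BJ)/def2-SVP in the gas phase of the endo para path and that of the exo para path lie 0.6 kcal/mol apart, which counts as about the same. And the exo meta path set against the endo para path? From the exo meta path to the endo para path the barrier in electronic energy above the separated molecules at ωB97M-V/def2-TZVP//B3LYP-D3(BJ)/def2-SVP in the gas phase goes down by 1.4 kcal/mol, from 18.2 kcal/mol to 16.8 kcal/mol. Between the two exo paths, the barrier in electronic energy above the separated molecules at ωB97M-V/def2-TZVP//B3LYP-D3(BJ)/def2-SVP in the gas phase on the exo meta path, 18.2 kcal/mol, and that on the exo para path, 17.4 kcal/mol, are about the same. Across all four, the calculation shows a range of 1.4 kcal/mol between the lowest and the highest value of the barrier in electronic energy above the separated molecules at ωB97M-V/def2-TZVP//B3LYP-D3(BJ)/def2-SVP in the gas phase in the series.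

Where along the path do these structures stand? The transition state is early in all four paths. Which of the two new bonds has come further on each path? At the transition state of the endo meta path, C9-C5 is less advanced than C6-C8, and at the transition state of the endo para path, C9-C8 is further along than C6-C5. For the exo paths, at the transition state of the exo para path, C6-C5 is less advanced than C9-C8, and C6-C8 is further along than C9-C5 at the transition state of the exo meta path.

What charge do the two alkene carbons carry in these structures? The calculation places -0.25 e on C8 at the transition state of the endo meta path and -0.07 e on C5. The para pairing by its endo path carries -0.24 e on C8 at the transition state of the endo para path and -0.08 e on C5.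

For the finished rings, in rising order of the reaction energy in electronic energy between the separate, relaxed molecules of the two sides at ωB97M-V/def2-TZVP//B3LYP-D3(BJ)/def2-SVP in the gas phase: the endo para path, -50.8 kcal/mol, and the endo meta path, -50.5 kcal/mol, and the exo para path, -50.2 kcal/mol, and the exo meta path, -50.0 kcal/mol, about the same. Within each pairing, the gap between the endo and exo reaction energies can only come from the conformers computed.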